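`Clc1ccc([C:4]#[N+:8][S-:7])cc1.CC[C:5]#[CH:3]`

Both reactions use the same sulfur partner, `[S-:7][N+:8]#[C:4]c1ccc(Cl)cc1`: a chlorophenyl ring on C4, C4 triple-bonded to N8, and S7 on N8. As drawn, N8 has the formal positive charge and S7 the formal negative one. Both also use a terminal alkyne, with C5 triple-bonded to C3 and the hydrogen on C3. In each reaction C4-C5 forms and S7-C3 forms. Each product has a new five-membered ring. The two reactions, side by side, are `Clc1ccc([C:4]#[N+:8][S-:7])cc1.CC[C:5]#[CH:3]>>CC[c:5]1[c:4](-c2ccc(Cl)cc2)[n:8][s:7][cH:3]1` and `Clc1ccc([C:4]#[N+:8][S-:7])cc1.c1coc([C:5]#[CH:3])n1>>Clc1ccc(-[c:4]2[n:8][s:7][cH:3][c:5]2-c2ncco2)cc1`.

Only the group on C5 differs. In one member it is ethyl, in `[CH:3]#[C:5]CC`; in the other it is oxazol-2-yl, in `[CH:3]#[C:5]c1ncco1`. C5 gains a bond in this step, so the change sits directly on a reacting atom. What does swapping the group do to the barrier? What does it do at the new bond on C5, and what at the other end of the alkyne?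

Start with the energies: the level is ωB97M-V/def2-TZVP//B3LYP-D3(BJ)/def2-SVP in the gas phase and the energies are given in electronic energy, unless something else is named; a barrier is counted from the separated molecules. In the calculation, going from the ethyl member to the oxazol-2-yl member lowers the barrier in electronic energy above the separated molecules at ωB97M-V/def2-TZVP//B3LYP-D3(BJ)/def2-SVP in the gas phase by 5.7 kcal/mol, from 12.4 kcal/mol to 6.7 kcal/mol.

Now for the two transition states, one bond at a time. The charges are IAO charges and the bond orders are of Wiberg's kind, in the IAO basis, at B3LYP-D3(BJ)/def2-SVP. The group stands on C5, and the bond to look at next is C4-C5. How long is it at the transition state? In the computed geometries, C4-C5 at the transition state of the ethyl member, 2.32 Å, is shorter than that bond at the transition state of the oxazol-2-yl member, 2.40 Å. Then comes the other new bond, S7-C3, at the hydrogen-bearing end of the alkyne. For this one, S7-C3 at the transition state of the ethyl member, 2.67 Å, is longer than that bond at the transition state of the oxazol-2-yl member, 2.51 Å. How do the two bonds stand against each other? At the transition state of the ethyl member, S7-C3 and C4-C5 are about equally far along. And where on the path do the two structures sit? The transition state is early in both members.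

Next, the charges, starting with the carbon that carries the group. The charge on C5 at the transition state of the ethyl member, -0.07 e, is more positive than that at the transition state of the oxazol-2-yl member, -0.10 e. At its neighbour in the alkyne, the charge on C3 at the transition state of the ethyl member, -0.22 e, is more negative than that at the transition state of the oxazol-2-yl member, -0.17 e. Now for the two reacting atoms of the sulfur partner. At the carbon, the charge on C4 at the transition state of the ethyl member, 0.10 e, is more negative than that at the transition state of the oxazol-2-yl member, 0.13 e. At the sulfur, the charge on S7 at the transition state of the oxazol-2-yl member, 0.09 e, is more positive than that at the transition state of the ethyl member, 0.04 e.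

Where does each step end? By the computed energies, the reaction energy in electronic energy between the separate, relaxed molecules of the two sides at ωB97M-V/def2-TZVP//B3LYP-D3(BJ)/def2-SVP in the gas phase for the oxazol-2-yl member, -89.4 kcal/mol, is lower than that for the ethyl member, -84.7 kcal/mol. A second pair of computed barriers belongs here: the barrier in electronic energy above the separated molecules at B3LYP-D3(BJ)/def2-SVP in the gas phase for the oxazol-2-yl member, 4.0 kcal/mol, is lower than that for the ethyl member, 8.9 kcal/mol.

Does the barrier go along with the C4-C5 distance at the transition state?

In this pair the lower barrier in electronic energy above the separated molecules at ωB97M-V/def2-TZVP//B3LYP-D3(BJ)/def2-SVP in the gas phase goes with the longer C4-C5 distance at the transition state.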